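The forecaster's first thought went to the reaction as drawn, `O=[N+]([O-])[C:7]1=[C:3](C(F)(F)F)[O:1][C:8](=[O:6])[C:2]1=[O:9]>>[O+:6]#[C-:8].O=[N+]([O-])[C:7]([C:3](C(F)(F)F)=[O:1])=[C:2]=[O:9]`.

The step drawn here, read from left to right, is a loss of carbon monoxide from a furan-2,3-dione to an alpha-oxoketene.

The five-membered ring of the reactant holds O1, C8, C2, C7 and C3. C8 carries O6 and C2 carries O9, while the nitro group stands on C7 and the trifluoromethyl group on C3. O1-C8 and C8-C2 break, and C8 leaves with O6. O1-C3 rises to a double bond, C2-C7 rises to a double bond, C8-O6 rises to a triple bond, and C7-C3 drops to a single bond.

The forecaster reasoned that the nitro group and the trifluoromethyl group would pull electron density out of the ring. The forecaster thought that this pull would make the ring carbonyls very electrophilic. It also thought that the ring would be reluctant to hold the C2 carbonyl. The nitro group was thought to conjugate with the developing ketene. That conjugation should lower the cost of rearranging the pi system. The forecaster expected a barrier below that of an unsubstituted analogue for these reasons.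

For the geometry, the forecaster reasoned that C8-C2 would be the weaker and less polar bond. The forecaster argued that its cleavage would generate the ketene. C8-C2 was expected to be further along than O1-C8. The forecaster assumed that O1-C8 would retain some stabilisation from the O1 lone pairs. Both bonds should be substantially but incompletely broken at the saddle point, with the ketene only partly formed. The forecaster concluded that the transition state would be central.

In the calculation the saddle point carries a single imaginary frequency of 220i cm-1, and the path runs in one stage.

Unless something else is named, an energy here is an electronic energy with zero-point energy at ωB97M-V/def2-TZVP on geometries from B3LYP-D3(BJ)/def2-SVP in the gas phase, and a barrier is counted from the reactant at its lowest located minimum.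

Keeping the structures of the saddle point and of the minima on both sides as B3LYP-D3(BJ)/def2-SVP gave them, the barrier in electronic energy with zero-point energy above the reactant at its lowest located minimum in the gas phase is 20.0 kcal/mol at B3LYP-D3(BJ)/def2-SVP, 16.8 kcal/mol at B3LYP-D3(BJ)/def2-TZVP, 18.0 kcal/mol at M06-2X/6-311+G(d,p), 26.4 kcal/mol at PBE0-D3(BJ)/def2-SVP and 19.6 kcal/mol at ωB97M-V/def2-TZVP.

The blind forecast of 28.0 kcal/mol for the barrier in electronic energy with zero-point energy above the reactant at its lowest located minimum at ωB97M-V/def2-TZVP//B3LYP-D3(BJ)/def2-SVP in the gas phase came out 8.4 kcal/mol too high.

The overall step comes with a reaction energy of 2.6 kcal/mol in electronic energy with zero-point energy between the separate, relaxed molecules of the two sides at ωB97M-V/def2-TZVP//B3LYP-D3(BJ)/def2-SVP in the gas phase.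

Next comes the geometry of the ring as it comes apart. The optimised structures have O1-C8 measuring 1.42 Å at the reactant end of the path and O1-C8 measuring 2.15 Å at the transition state.

The forecast of 1.75 Å for O1-C8 came out 0.40 Å too short.

The carbon-carbon bond to the departing carbon has C8-C2 measuring 1.56 Å at the reactant end of the path and C8-C2 measuring 2.05 Å at the transition state.

The forecast of 2.05 Å for C8-C2 came out exactly right, which counts as a hit.

By bond order is meant the Wiberg bond order in the IAO basis, by charge the IAO charge, at B3LYP-D3(BJ)/def2-SVP.

How far have the bonds come at the saddle point? The two breaking bonds show a bond order of 0.18 for O1-C8 at the transition state and a bond order of 0.38 for C8-C2. The bonds of the ketene and of the new carbonyl group stand at a bond order of 1.34 for C2-C7, a bond order of 2.02 for C2-O9 and a bond order of 1.69 for O1-C3.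

In terms of progress, O1-C8 has made 80% of its change in bond order, and C8-C2 has made 56% of its change in bond order. The forecast that C8-C2 would be further along than O1-C8 does not hold.

The two breaking bonds have made 68% of their change in bond order on average.

The blind forecast that the transition state would be central does not hold: the transition state is late.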